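Which bonds have to be made and broken in `COc1ccccc1[C@@H:4]([CH3:1])[O:6][CH:9]=[O:8]>>COc1ccccc1[CH:4]=[CH2:1].[O:6]=[CH:9][OH:8]`? H1-O8 has to form, while H1-C1 and C4-O6 have to break. As drawn, from left to right, this step is an ester pyrolysis (syn elimination of an acid from a carboxylic or carbonic ester).

Look at what you start from. The reactant, `COc1ccccc1[C@@H:4]([CH3:1])[O:6][CH:9]=[O:8]`, is a formate ester, and its carbon skeleton is a benzene ring carrying two groups on neighbouring ring carbons: a methoxy group and the carbon C4. What sits at C4? The benzene ring, one hydrogen, the methyl carbon C1 and the ester oxygen O6. As drawn, C4 is a stereocentre. And C1? It bears three hydrogens, and H1 is one of them. On the other side of O6 stands the formyl carbon C9, which bears one hydrogen and the carbonyl oxygen O8.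

Where does H1 end up? On O8, an atom that in the reactant is joined to C9 alone. How many molecules come out of this one? Two. C1-C4 rises to a double bond, O6-C9 rises to a double bond, and C9-O8 drops to a single bond. One product is the alkene `[CH2:1]=[CH:4]c1ccccc1OC`, whose C4 now bears the ring, one hydrogen and the methylene end C1. The other is formic acid, `[O:6]=[CH:9][OH:8]`, in which C9 keeps its hydrogen, O6 is now the carbonyl oxygen and O8 bears the former H1. The methoxy group and the benzene ring stand unchanged on both sides of the arrow. At the saddle point the reacting atoms C1, H1, O8, C9, O6 and C4 form a ring of six atoms.

Both barriers are electronic energies in the gas phase, counted from the reactant at its lowest located minimum, on geometries from B3LYP-D3(BJ)/def2-SVP. This step's barrier reads 43.0 kcal/mol at B3LYP-D3(BJ)/def2-SVP and 41.1 kcal/mol at B3LYP-D3(BJ)/def2-TZVP, a move by -1.9 kcal/mol. Among the 151 steps of its class computed alike the median move is -1.1 kcal/mol; between -1.7 kcal/mol and 0.0 kcal/mol lie eight of ten: this step lies under the lower end of that span. In eight of ten or more of these steps the class's median, added to the barrier at B3LYP-D3(BJ)/def2-SVP, gave the barrier at B3LYP-D3(BJ)/def2-TZVP to within 1.1 kcal/mol: on a next step of the class computed alike allow for that much. For this step too the sum came within the allowance: 41.9 kcal/mol, 0.8 kcal/mol from its barrier at B3LYP-D3(BJ)/def2-TZVP; that allowance is the span's longer side: a step can lie beyond the nearer end of the span and within the allowance; without the median added the miss is 1.9 kcal/mol; this step is one of the 151 steps counted. On the same geometries the more reliable ωB97M-V/def2-TZVP gives this step a barrier of 49.2 kcal/mol.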